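The bonds to be made and broken come straight off the drawing: `FC(F)(F)c1ccc([C:7]([CH:1]=[CH2:4])=[N+:3]=[N-:2])cc1>>FC(F)(F)c1ccc([C:7]2=[CH:1][CH2:4][N:2]=[N:3]2)cc1`. As drawn, from left to right, this step is a 1,5-electrocyclisation of a vinyldiazo compound to a 3H-pyrazole.

One bond forms, C4-N2, and none breaks. The molecule on the left is open-chain, and its reacting atoms run in one line: C4, C1, C7, N3, N2. C4 is the methylene end of the vinyl group and carries two hydrogens. C1 is the other vinyl carbon and carries one hydrogen. C7 carries no hydrogen; it is the diazo carbon, and its third partner is a benzene ring with a trifluoromethyl group in the para position. N3 is the inner nitrogen of the diazo unit and bears the positive formal charge, while N2, the outer nitrogen, bears the negative one. The new bond joins the two ends of that line, C4 and N2, and closes a five-membered ring. C4-C1 drops to a single bond, and C1-C7 rises to a double bond. The link from C7 to N3 is drawn double on the left and single on the right. The molecule on the right carries no formal charges. In its ring, C4 is a methylene carbon standing between C1 and N2, and the two nitrogens are joined to each other by a double bond and carry no hydrogen. The benzene ring hangs on C7, which is now an alkene carbon of the ring.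

No structure was relaxed in a solvent model: each such model acts on the gas-phase geometries as they are; barriers are told in electronic energy, at B3LYP-D3(BJ)/def2-SVP; each barrier stands above the reactant at its lowest located minimum. For this step the calculation gives a barrier of 23.6 kcal/mol in a conductor-like polarizable continuum model of acetonitrile and of 23.0 kcal/mol in the SMD (solvation model based on density) continuum model of acetonitrile, and the shift is -0.6 kcal/mol. Across the 97 steps counted in this class, the median of the shifts is -0.6 kcal/mol, and -0.7 kcal/mol to -0.3 kcal/mol is the span of eight in ten; this step belongs to those counted and lies within that span. With a further step of the class in view, the barrier in the conductor-like model of acetonitrile less 0.6 kcal/mol serves as the estimate of the one in the SMD model of acetonitrile; that estimate has a margin of 0.3 kcal/mol (so far does the span reach from its median); that margin is on the change of model alone. Put to this step, the rule gives 23.6 kcal/mol less 0.6 kcal/mol, or 23.0 kcal/mol: to the tenth the barrier computed in the SMD model of acetonitrile; the barrier in the conductor-like model of acetonitrile, left as it is, lies 0.6 kcal/mol from the value computed in the SMD model of acetonitrile.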